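How far has the one breaking ring bond stretched by the time this molecule reaches its transition state, and how high is the climb to get there? Start with the reaction as drawn: `CC(C)[C@@:9]1(C)[CH:8]=[CH:1][C:4]1=O>>CC(C)/[C:9](C)=[CH:8]/[CH:1]=[C:4]=O`. As drawn, from left to right, this step is an electrocyclic ring opening of a cyclobutenone to a vinylketene.

Read the left side with me. You have a four-membered ring of C4, C1, C8 and C9. C4 carries the carbonyl oxygen, and C1 and C8 share the ring double bond. Which groups sit next to the reacting atoms? C9 bears a methyl group and an isopropyl group. What has to happen? C4-C9 breaks, and no new bond forms between separate atoms. Compare the right side: C4-C1 rises to a double bond, C8-C9 rises to a double bond, and C1-C8 drops to a single bond.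

Now go to the saddle point. The path starts with C4-C9 at 1.58 Å at the reactant end of the path and reaches the top with C4-C9 at 2.12 Å at the transition state. The bond orders are of Wiberg's kind, in the IAO basis and the charges are IAO charges, at B3LYP-D3(BJ)/def2-SVP. How far has that bond come by this measure? C4-C9 stands at 59% of its change in bond order at the transition state, with a C4-C9 bond order of 0.40. And its neighbours? The same structure carries a C4-C1 bond order of 1.35, a C8-C9 bond order of 1.32 and a C1-C8 bond order of 1.42.

Does charge gather at either end of the breaking bond? The path begins with 0.37 e on C4 at the reactant end of the path and -0.01 e on C9. The saddle point carries 0.38 e on C4 at the transition state and -0.04 e on C9.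

Where does this structure lie between reactant and product? The transition state is central. What does the route look like? The path has a single stage.

So how high is the climb? Read every energy as free energy (harmonic, 1 M) at ωB97M-V/def2-TZVP on geometries from B3LYP-D3(BJ)/def2-SVP in the gas phase unless the sentence names something else, and every barrier as measured from the reactant at its lowest located minimum. For this opening you get a barrier above the reactant at its lowest located minimum, in free energy (harmonic, 1 M) at ωB97M-V/def2-TZVP//B3LYP-D3(BJ)/def2-SVP in the gas phase that comes to 29.3 kcal/mol. And where does the step end? The calculation closes it with a reaction energy between the reactant and the product, each at its lowest located minimum, in free energy (harmonic, 1 M) at ωB97M-V/def2-TZVP//B3LYP-D3(BJ)/def2-SVP in the gas phase that comes to -5.2 kcal/mol.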